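The forecaster thought at once of a five-membered ring closing in a single event. Let us put the structures on the board before we go through its reasoning. To fix the names, partner A is `CC(C)[C:3]#[N+:6][O-:9]`, which bears C3, N6 and O9, and partner B is `[CH2:4]=[C:7](C)[N+](=O)[O-]`, which bears C4 and C7. In partner A the atoms C3, N6 and O9 stand in a row, with an isopropyl group on C3, a formal positive charge on N6 and a formal negative charge on O9. In partner B the atom C7 carries a methyl group and a nitro group, and C4 is a plain methylene end. The whole reaction reads `CC(C)[C:3]#[N+:6][O-:9].C[C:7]([N+](=O)[O-])=[CH2:4]>>CC(C)[C:3]1=[N:6][O:9][CH2:4][C@@:7]1(C)[N+](=O)[O-]`. Two bonds form: C3-C7 is a new bond, and O9-C4 is a new bond as well. In the product C7 bears four substituents other than hydrogen, and the ring as drawn has five members.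

Now the reasoning from the structures alone. The forecaster reasoned that the nitro group would polarise the double bond of partner B, and that the methylene end would then be the electrophilic terminus. It reasoned that the oxygen end of partner A should be the terminus suited to meet such a carbon. The carbon-oxygen distance at the saddle point was therefore expected to be the shorter of the two, and the carbon-carbon distance was expected to remain long. On the energy, the forecaster argued that the substituents on the two carbon atoms that have to meet would make their approach costly. It thought also that the two partners were not an ideal electronic pair in this orientation. The barrier should then lie above what an unsubstituted alkene would need. On the look of the saddle point, the forecaster pictured one bond partly made and the other still distant, and it judged that this would put the transition state midway along the path.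

We turn to the calculation, and we start with geometry. The reacting atoms form a ring of five atoms at the saddle point, and the vibrational analysis there gives a single imaginary frequency of 437i cm-1. The carbon-carbon contact comes out as C3-C7 at 2.24 Å at the transition state. On that distance, the forecast of 2.40 Å for C3-C7 was 0.16 Å too long. For scale, the finished ring has C3-C7 at 1.53 Å at the product end of the path. The other contact we find as O9-C4 at 2.10 Å at the transition state. The forecast of 2.10 Å for O9-C4 was exactly right, which counts as a hit. Its final value is O9-C4 at 1.43 Å at the product end of the path.

How far have the bonds come at that point? A word on definitions: bond orders are Wiberg bond orders in the IAO basis and charges are IAO charges, at B3LYP-D3(BJ)/def2-SVP. The optimised saddle point has a C3-C7 bond order of 0.28 at the transition state and an O9-C4 bond order of 0.33. Within partner B we read a C7-C4 bond order of 1.51, and within partner A a C3-N6 bond order of 2.14 and an N6-O9 bond order of 1.36. Counted as progress, on average the two forming bonds stand at 31% of their change in bond order. As for the course of the path, along the path O9-C4 and C3-C7 change together. Where the saddle point sits on the path is the next question: the blind forecast that the transition state would be central does not hold: the transition state is early.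

What does it cost to get there? Our convention before any energy goes on the board: the level is ωB97M-V/def2-TZVP//B3LYP-D3(BJ)/def2-SVP in the gas phase and the energies are given in electronic energy, unless something else is named; a barrier is counted from the complex of the two partners. We split the climb into what it takes to bend each partner into its shape at the saddle point and what the two bent partners give back to each other. On the bending, the electronic distortion energy of partner A at B3LYP-D3(BJ)/def2-SVP in the gas phase, 20.0 kcal/mol, is larger than that of partner B, 6.9 kcal/mol. Against that stands an electronic interaction energy of -21.6 kcal/mol between the two distorted partners at the transition state at B3LYP-D3(BJ)/def2-SVP in the gas phase. The frontier orbitals of the two partners can be set side by side too: the gap from the HOMO of partner B to the LUMO of partner A at B3LYP-D3(BJ)/def2-SVP, 8.7 eV, is larger than the gap from the HOMO of partner A to the LUMO of partner B at B3LYP-D3(BJ)/def2-SVP, 4.3 eV. The product end of the path is reached with a reaction energy of -38.5 kcal/mol in electronic energy between the minima at the two ends of the path at ωB97M-V/def2-TZVP//B3LYP-D3(BJ)/def2-SVP in the gas phase. That leaves the height itself, for which the computation arrives at a barrier in electronic energy above the complex of the two partners at ωB97M-V/def2-TZVP//B3LYP-D3(BJ)/def2-SVP in the gas phase that comes to 17.5 kcal/mol. With that number on the board, the blind forecast of 17.0 kcal/mol for the barrier in electronic energy above the complex of the two partners at ωB97M-V/def2-TZVP//B3LYP-D3(BJ)/def2-SVP in the gas phase was 0.5 kcal/mol too low, which counts as a hit.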